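`CC(C)[C@@H:5]([C:4]#[CH:6])[O:3][S:9]C`

In the reactant, C5 carries an isopropyl group, a hydrogen, the oxygen O3 and the alkyne carbon C4. The far alkyne carbon C6 carries a hydrogen, and O3 is bonded to S9, which bears a methyl group. The reaction as drawn is `CC(C)[C@@H:5]([C:4]#[CH:6])[O:3][S:9]C>>CC(C)[CH:5]=[C:4]=[CH:6][S@:9](C)=[O:3]`. The step drawn here, read from left to right, is a [2,3]-sigmatropic rearrangement of a propargylic sulfenate to an allenyl sulfoxide. C6-S9 forms and C5-O3 breaks. C4-C5 rises to a double bond, O3-S9 rises to a double bond, and the triple bond C6-C4 drops to a double bond. At the transition state, the reacting atoms form a ring of five atoms.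

The forecaster reasoned that the isopropyl group on C5 would stabilize the partial positive character developing there as the carbon-oxygen bond stretched. It reasoned that the main penalty would be the bending of the alkyne at C4 and C6 toward allene geometry. It expected that penalty to be partly offset by the ease with which sulfur and oxygen accommodate a five-membered array. The forecaster reasoned that exchanging a weak sulfur-oxygen single bond and a carbon-oxygen bond for a strong sulfoxide sulfur-oxygen bond and a carbon-sulfur bond should be downhill. It expected the formation of an allene in place of an alkyne to cost a little of that gain.

For the energies that follow, here the level is ωB97M-V/def2-TZVP//B3LYP-D3(BJ)/def2-SVP in the gas phase, energies are told in electronic energy and a barrier is measured from the reactant at its lowest located minimum, save where something else is named. The calculation finds a 23.9 kcal/mol barrier at ωB97M-V/def2-TZVP//B3LYP-D3(BJ)/def2-SVP in the gas phase, in electronic energy, above the reactant at its lowest located minimum. The blind forecast of 17.0 kcal/mol for the barrier in electronic energy above the reactant at its lowest located minimum at ωB97M-V/def2-TZVP//B3LYP-D3(BJ)/def2-SVP in the gas phase lies 6.9 kcal/mol under the calculated value.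

That value is a bare electronic energy, and other kinds of energy describe the same saddle point. Next comes a 22.6 kcal/mol barrier at ωB97M-V/def2-TZVP//B3LYP-D3(BJ)/def2-SVP in the gas phase, in electronic energy with zero-point energy, above the reactant at its lowest located minimum. The enthalpy of activation is the difference in enthalpy between the transition state and the reactant. This quantity comes out as a 22.2 kcal/mol barrier at ωB97M-V/def2-TZVP//B3LYP-D3(BJ)/def2-SVP in the gas phase, in enthalpy, above the reactant at its lowest located minimum. The free energy enters as a 23.4 kcal/mol barrier at ωB97M-V/def2-TZVP//B3LYP-D3(BJ)/def2-SVP in the gas phase, in free energy (harmonic, 1 atm), above the reactant at its lowest located minimum. The treatment of low modes gives a 23.1 kcal/mol barrier at ωB97M-V/def2-TZVP//B3LYP-D3(BJ)/def2-SVP in the gas phase, in free energy (low modes after Grimme, 1 atm), above the reactant at its lowest located minimum. The change of standard state then gives a 23.4 kcal/mol barrier at ωB97M-V/def2-TZVP//B3LYP-D3(BJ)/def2-SVP in the gas phase, in free energy (harmonic, 1 M), above the reactant at its lowest located minimum and a 23.1 kcal/mol barrier at ωB97M-V/def2-TZVP//B3LYP-D3(BJ)/def2-SVP in the gas phase, in free energy (low modes after Grimme, 1 M), above the reactant at its lowest located minimum.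

The count may also start at the end of the path itself, and there the saddle point stands at a 23.1 kcal/mol barrier at ωB97M-V/def2-TZVP//B3LYP-D3(BJ)/def2-SVP in the gas phase, in electronic energy, above the minimum at the reactant end of the path.

The last question is where the step leads. The step has a -2.7 kcal/mol reaction energy at ωB97M-V/def2-TZVP//B3LYP-D3(BJ)/def2-SVP in the gas phase, in electronic energy, between the minima at the two ends of the path. The calculation also reports a -2.0 kcal/mol reaction energy at ωB97M-V/def2-TZVP//B3LYP-D3(BJ)/def2-SVP in the gas phase, in electronic energy, between the reactant and the product, each at its lowest located minimum. The same path shows a 5.5 kcal/mol reaction energy at B3LYP-D3(BJ)/def2-SVP in the gas phase, in electronic energy, between the minima at the two ends of the path. The blind forecast of -17.0 kcal/mol for the reaction energy in electronic energy between the reactant and the product, each at its lowest located minimum at ωB97M-V/def2-TZVP//B3LYP-D3(BJ)/def2-SVP in the gas phase lies 15.0 kcal/mol under the calculated value.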